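I start at the reactant end, with the two partners as drawn. The reaction on the page is `CC[CH:2]=[N+:1]=[N-:8].O=[N+]([O-])c1cccc(C[C:6]#[CH:9])c1>>CC[C@H:2]1[N:1]=[N:8][CH:9]=[C:6]1Cc1cccc([N+](=O)[O-])c1`.

The step drawn here, read from left to right, is a 1,3-dipolar cycloaddition of a diazo compound to an alkyne.

I take the left partner. C2 carries an ethyl group and one hydrogen. It is double-bonded to N1, and N1 is double-bonded to N8. N1 has the formal plus charge, N8 the formal minus charge. That gives me a three-atom unit: C2, N1, N8.

Now the right partner. C9 is the terminal carbon and carries one hydrogen. C6 is triple-bonded to C9 and holds a methylene group. That methylene links to a benzene ring, and the nitro group stands meta to it on that ring. Ring and nitro group appear unchanged on the right of the arrow.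

I turn to the right side. The product has a five-membered ring, and I walk round it: C2, N1, N8, C9, C6, back to C2. The formal charges on N1 and N8 are gone. C2 is now a drawn stereocentre.

I list the changes. Two bonds form: C2-C6 and N8-C9. C2-N1 drops to a single bond. C6-C9 is drawn triple on the left and double on the right. N1-N8 is drawn double on both sides.

Numbers come next, so I fix the terms. Unless something else is named, barriers are counted from the complex of the two partners and given in electronic energy, in the gas phase, at B3LYP-D3(BJ)/def2-SVP. Also, the bond orders are of Wiberg's kind, in the IAO basis and the charges are IAO charges.

The atoms to watch are the two pairs that must join: C2 with C6, and N8 with C9. 2% of the way along the stretch of the path in which the bonds change, the electronic energy at B3LYP-D3(BJ)/def2-SVP in the gas phase lies 9.6 kcal/mol above the complex of the two partners; C2-C6 measures 2.65 Å (bond order 0.06), N8-C9 measures 2.62 Å (0.06).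

I go on along the path. Where does the transition state lie? The transition state is reached at 33% of the stretch of the path in which the bonds change.

How far have the bonds come there? Judged by how far the bond changes have come at the transition state, 27% on average (under 40% early, over 60% late), the transition state is early; the per cent of the stretch says where it lies on the way, which is another measure.

How high is the barrier? The calculation gives a barrier that comes to 17.5 kcal/mol above the complex of the two partners, in electronic energy at B3LYP-D3(BJ)/def2-SVP in the gas phase. Beside it stands a barrier that comes to 18.9 kcal/mol above the complex of the two partners, in electronic energy at ωB97M-V/def2-TZVP//B3LYP-D3(BJ)/def2-SVP in the gas phase.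

I note the shape of the change. Along the path the bonds change in one stage.

I return to the same pairs, C2 with C6 and N8 with C9, at the top of the climb. 33% of the way along the stretch of the path in which the bonds change, the electronic energy at B3LYP-D3(BJ)/def2-SVP in the gas phase lies 17.5 kcal/mol above the complex of the two partners; C2-C6 measures 2.27 Å (bond order 0.30), N8-C9 measures 2.31 Å (0.26).

The point at 33% of that stretch is not the path's end: its energy stands 67.1 kcal/mol above the minimum at the product end of the path. The step as a whole comes with a -49.6 kcal/mol reaction energy between the minima at the two ends of the path, in electronic energy at B3LYP-D3(BJ)/def2-SVP in the gas phase.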